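`[Rh+2:5]<-1<-2<-3<-4(<-[cH]5[cH]4[cH]3[cH]1[cH-]52)(<-[n:4]1c2c(ncc1-c1occ[cH:3]1)[nH]c(=O)n2[C@@H](c1ccccc1)C)[O:6]C(=[O:1])C`

A: The organic partner is a pyrazine fused to a cyclic urea, with a furan on a carbon beside N4 and a phenylethyl group on the urea nitrogen nearest N4. It is held on Rh5 through N4. Here is the step: `[Rh+2:5]<-1<-2<-3<-4(<-[cH]5[cH]4[cH]3[cH]1[cH-]52)(<-[n:4]1c2c(ncc1-c1occ[cH:3]1)[nH]c(=O)n2[C@@H](c1ccccc1)C)[O:6]C(=[O:1])C>>[Rh+2:5]<-1<-2<-3<-4<-5([c:3]6ccoc6-c6[n:4]5c5n(c(=O)[nH]c5nc6)[C@@H](c5ccccc5)C)(<-[cH]5[cH]1[cH-]2[cH]4[cH]35)<-[O:6]=C(C)[OH:1]`.

B: What happens here is a metalation of an aromatic carbon by rhodium, with the proton passed to a bound carboxylate. What sits on the metal?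

A: At the start Rh5 holds cyclopentadienyl and acetate. N4 completes the set.

B: Where do the numbers come from?

A: Both geometries and energies were taken from a neural network potential, OrbMol v2.

B: Which atoms move?

A: As drawn, Rh5-C3 and H3-O1 form, and C3-H3 breaks. C3 is the furan carbon beside the link to the pyrazine, O6 is the acetate oxygen on Rh5, and O1 is its carbonyl oxygen. At the finish the acetate has become acetic acid, held on Rh5 through O6, and Rh5, C3, two ring carbons and N4 form one chelate ring.

B: Does C3 already touch the metal at the start?

A: The drawing leaves it out, but at the start C3 is in contact with Rh5.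

B: Does the barrier include the opening of the acetate?

A: Opening the carboxylate chelate comes before this step and is not in the barrier.

B: What charge does the system carry?

A: The complex is a cation with one charge, taken without a counterion.

B: How does the new bond form?

A: At the top Rh5-C3 stands at 2.16 Å; it is 2.47 Å at the outset and 2.02 Å at the finish. At the outset C3-H3 is 1.08 Å, at the top 1.30 Å. At the top H3-O1 is 1.32 Å, at the finish 0.99 Å.

B: Does the hydrogen travel in a straight line?

A: The angle C3-H3-O1 measures 176° at the top.

B: And the other bonds to the metal?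

A: At the outset Rh5-O6 is 2.04 Å, at the top 2.08 Å, at the finish 2.14 Å. Rh5-N4 passes from 2.13 Å through 2.18 Å at the top to 2.18 Å.

B: How do the ligands sit around Rh5?

A: At the top the angle O6-Rh5-C3 comes to 96°. The angle N4-Rh5-C3 goes from 79° at the top to 79° at the finish.

B: Now the energies. How were they obtained?

A: OrbMol v2 was fitted to ωB97M-V/def2-TZVPD; a small network trained at this level on similar steps corrected its electronic energies. Electronic energies include no zero-point energy, and a hydrogen moves in this step. Numbers mean gas-phase electronic energy, measured from the starting form. The step has an activation barrier of 8.2 kcal/mol. The barrier comes from one starting conformer.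

B: And the end point?

A: Counted from the start, the final form is 7.2 kcal/mol lower. That leaves 15.4 kcal/mol for the reverse step.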